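What does the transition state look like where the cage nitrogen of this amine meets the methyl carbon of bromomethane, and what does that arrangement cost?

The step as drawn: `c1sc(-c2sc(C(N[C@@H]3C[N:2]4CCC3CC4)=O)cc2)cc1.[CH3:3][Br:7]>>O=C(N[C@@H]1C[N@+:2]2([CH3:3])CC[C@H]1CC2)c1ccc(-c2cccs2)s1.[Br-:7]`.

What happens here is a substitution of halide by a tertiary amine.

Reading the structures: exactly two bonds change. N2-C3 forms and C3-Br7 breaks. N2 is a tertiary ring nitrogen at a bridgehead of a bicyclic cage, bonded to three ring carbons. One of those carbons is a methylene next to the ring carbon carrying the amide nitrogen, and the amide carbonyl sits on a thiophene that carries a second thiophene. In the reactant, C3 carries three hydrogens and Br7. In the product, N2 has four carbon neighbours and a formal positive charge, and Br7 stands alone as bromide.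

That leaves three questions for these notes: how long are the two bonds at the saddle point, which partner gives electrons, and how high does the barrier lie?

Distances come first. The reactant has C3-Br7 at 1.94 Å at the path's reactant end. The saddle point shows 1.94 Å for N2-C3 and 2.45 Å for C3-Br7 at the saddle point. The product has N2-C3 of length 1.49 Å at the path's product end.

And the bonding itself at the transition state? Note for later: bond orders (Wiberg) and charges were taken from GFN2-xTB. The transition state has a bond order of 0.37 for N2-C3 in the transition state and a bond order of 0.57 for C3-Br7.

Which partner gives electrons? In the calculation, the substrate has given up charge at the saddle point, and the bromomethane has taken up charge at the saddle point.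

Now the height. Convention for these notes: the measure is gas-phase electronic energy, from the separate molecules, unless said otherwise.

Both geometries and energies are those of OrbMol v2 (a neural network potential).

For this step the calculation gives a 21.3 kcal/mol barrier. The path began from a single initial conformer. The potential was trained to match ωB97M-V/def2-TZVPD.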